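The drawing `CN1C(=O)CC(C)(C)c2c[c:4]([CH3:2])[c:8](-[c:3]3[c:6](OCC(F)(F)F)ccc([C@H]4C[C@@H]4C(=O)O)[cH:7]3)[cH:5]c21`, case A, opens at a carboxylic acid on a cyclopropane ring. The next cyclopropane carbon bonds to a benzene ring, where C7 leads from that attachment point to C3, and the same ring carries a trifluoroethoxy group. From the other end of the drawing, a six-membered lactam with a methyl group on its nitrogen and a pair of methyl groups on one ring carbon is fused to a second benzene ring, and the lactam nitrogen stands on the fused carbon beside C5. That ring reaches C3 through C8.

The drawing `N#Cc1cc(S(=O)(=O)Nc2ncns2)ccc1O[c:10]1ccc(Cl)[cH:12][c:13]1-[c:9]1[c:11]([CH3:14])no[cH:16]1`, case B, opens at a nitrile on a benzene ring. That ring carries a sulfonamide whose nitrogen bonds to a thiadiazole, a five-membered ring holding a sulfur and a pair of nitrogens, and an ether oxygen leads from the ring to C10 of a second benzene ring. A chlorine stands on the carbon beside C12, and C13, between C10 and C12, bonds to C9 of an isoxazole, a five-membered ring with adjacent oxygen and nitrogen.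

In each the step is a rotation around the bond linking two aromatic rings, through the plane. The axis of case A joins a pair of six-membered rings, whereas the axis of case B joins a six-membered ring to a five-membered one. The origin of geometries and energies is OrbMol v2 (a neural network potential). Next to the axis of case A, C5 bears a hydrogen, C4 bears a methyl group, C7 bears a hydrogen and C6 bears an ether oxygen. Of the four atoms beside the axis of case B, C10 bears an ether oxygen, C12 bears a hydrogen, C11 bears a methyl group and C16 bears a hydrogen. In each molecule the methyl group and the ether oxygen stand on opposite rings of the axis, and in case B the methyl-bearing carbon C11 is bonded to the ring nitrogen.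

Each ring keeps its substituents throughout, and the lactam, the cyclopropane acid and the sulfonamide arm ride along with their rings. At the saddle point C4 of case A faces C7 and C5 faces C6. The twist about C8-C3 of case A moves from about 60° through 0° in the transition state to about 60°. On the edge where C4 of case A faces C7, the closest contact at the saddle point is H2···H7 at 1.89 Å. The potential approximates ωB97M-V/def2-TZVPD. In case B the isoxazole turns against the chlorine-bearing benzene ring. At the saddle point C11 of case B faces C12 and C16 faces C10. The angle between the two ring planes of case B moves from about 45° through 3° in the transition structure to about 45°. On the edge where C11 of case B faces C12, the closest contact at the transition state is H14···H12 at 2.13 Å.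

Every bond survives the step, and start and end share one drawing. The zero is the starting minimum, with gas-phase electronic energy. The energy profiles give a climb of 13.3 kcal/mol to the saddle point for case A and a barrier of 2.5 kcal/mol for case B. Each barrier comes from one starting conformer only. The end minus the start of case A comes to 0.2 kcal/mol, and the two count as level. A single saddle point was located for each molecule, and more may exist. The second minimum of case B sits 1.2 kcal/mol above the first. From case B to case A the barrier goes up by 10.8 kcal/mol. Beyond the axis, the ether oxygen of case A ends in a trifluoroethyl chain and that of case B in a further benzene ring. These are different molecules, so a gap in barrier need not come from the axis alone.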